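`C[C@:6]12NC[N@@+:3]1(O)[CH-:7]2`

Three atoms, N3, C6 and C7, form the ring in which the bonds change, and at the saddle point the reacting atoms are these three. In the reactant `C[C@:6]12NC[N@@+:3]1(O)[CH-:7]2` N3 is a positively charged nitrogen that carries a hydroxyl group and is joined to C6, to C7 and to a methylene group. C7 is a carbon with one hydrogen and a negative formal charge, bonded to both N3 and C6. C6 bears the methyl group and a second nitrogen, which is tied back to N3 through the same methylene group. The molecule is thus bicyclic, with N3-C6 as the bond shared by the two rings.

In the product `C[C:6]1=[CH:7][N:3](O)CN1` a single five-membered ring remains and both formal charges are gone. N3-C6 breaks. C6-C7 rises to a double bond. N3 keeps its hydroxyl group and its bond to C7.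

The saddle point and the minima on both sides of it were optimised at B3LYP-D3(BJ)/def2-SVP, and the other levels are single points on those geometries. How high is the barrier to opening the shared bond, and how much does the number move when the level changes? As a convention, what follows is electronic energy at B3LYP-D3(BJ)/def2-SVP in the gas phase wherever nothing else is named, with each barrier counted from the minimum at the reactant end of the path.

For the climb to the saddle point the calculation gives a 9.9 kcal/mol barrier in electronic energy above the minimum at the reactant end of the path at B3LYP-D3(BJ)/def2-SVP in the gas phase. Leaving out the dispersion correction, the calculation gives a 9.7 kcal/mol barrier in electronic energy above the minimum at the reactant end of the path at B3LYP/def2-SVP//B3LYP-D3(BJ)/def2-SVP in the gas phase. The third level in the series gives a 14.9 kcal/mol barrier in electronic energy above the minimum at the reactant end of the path at M06-2X/def2-TZVP//B3LYP-D3(BJ)/def2-SVP in the gas phase.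

What does the opening release between the two minima? The calculation gives a reaction energy of -75.9 kcal/mol in electronic energy between the minima at the two ends of the path at B3LYP-D3(BJ)/def2-SVP in the gas phase. Next comes a reaction energy of -76.5 kcal/mol in electronic energy between the minima at the two ends of the path at B3LYP/def2-SVP//B3LYP-D3(BJ)/def2-SVP in the gas phase. The last of the three values is a reaction energy of -72.3 kcal/mol in electronic energy between the minima at the two ends of the path at M06-2X/def2-TZVP//B3LYP-D3(BJ)/def2-SVP in the gas phase.

Now the shifts of the barrier, in the same order of levels. According to the calculation, at B3LYP-D3(BJ)/def2-SVP, in electronic energy, the D3(BJ) dispersion term moves the barrier, counted from the minimum at the reactant end of the path, by 0.2 kcal/mol, which counts as about the same. For the remaining level, set against B3LYP-D3(BJ)/def2-SVP, M06-2X/def2-TZVP//B3LYP-D3(BJ)/def2-SVP raises the barrier, counted from the minimum at the reactant end of the path, by 5.0 kcal/mol, both in electronic energy in the gas phase.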